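`N/[C:7](=N\O)[CH2:2][C-:4]=[NH2+:1]`

The bonds that form and break in this rearrangement lie in a ring of three atoms, C7, C2 and C4, which the reacting atoms form at the transition state. In the reactant `N/[C:7](=N\O)[CH2:2][C-:4]=[NH2+:1]` the amidoxime carbon C7 is bonded to the methylene carbon C2, and C2 in turn carries C4, drawn with a negative formal charge and a double bond to the positively charged nitrogen N1. In the product `N/[C:7](=N\O)[C:4]([NH2:1])=[CH2:2]` the same C7 is bonded to C4, while C2 has become a terminal methylene group. Written as a whole, the step is `N/[C:7](=N\O)[CH2:2][C-:4]=[NH2+:1]>>N/[C:7](=N\O)[C:4]([NH2:1])=[CH2:2]`.

Read off the drawings, the event is a shift of the amidoxime carbon from one neighbour to the next. C7-C4 forms and C7-C2 breaks. In the same step C4-C2 rises to a double bond and C4-N1 drops to a single bond, and the formal charges on C4 and N1 vanish. The amino group and the oxime group on C7 are drawn the same on both sides.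

The drawings leave several things open. Where on the path does the transition state lie? How high is the barrier? Do the forming and the breaking bond at C7 change together, or one after the other? And where do the atoms and the energy stand at the product end?

Two conventions are needed for what comes next. On the bonds, by bond order is meant the Wiberg bond order in the IAO basis. On the energies, what follows is electronic energy at B3LYP-D3(BJ)/def2-SVP in the gas phase wherever nothing else is named, with each barrier counted from the minimum at the reactant end of the path.

The place to look at on the path is the top of the profile, where C7 is held by both of its partners in the three-membered ring, and the quantities of interest are the two distances from C7 and their bond orders. In the calculation, at 50% of the stretch of the path in which the bonds change the electronic energy at B3LYP-D3(BJ)/def2-SVP in the gas phase is 33.6 kcal/mol above the minimum at the reactant end of the path, with C7-C4 at 1.63 Å (bond order 0.69), C7-C2 at 1.72 Å (0.59). This point is the saddle point itself: the transition state lies at 50% of the stretch of the path in which the bonds change. The climb to it comes out as a barrier of 33.6 kcal/mol in electronic energy above the minimum at the reactant end of the path at B3LYP-D3(BJ)/def2-SVP in the gas phase. A single-point energy on the same geometries yields a barrier of 37.8 kcal/mol in electronic energy above the minimum at the reactant end of the path at ωB97M-V/def2-TZVP//B3LYP-D3(BJ)/def2-SVP in the gas phase.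

The question of sequence concerns the two bonds at C7 over the whole stretch, and the computed bond orders settle it: along the path C7-C2 lags behind C7-C4.

What remains is the product end, where the contact between C7 and its former partner C2 and the energy relative to the start are the things to read. There, at 99% of the stretch of the path in which the bonds change the electronic energy at B3LYP-D3(BJ)/def2-SVP in the gas phase is 2.9 kcal/mol below the minimum at the reactant end of the path, with C7-C4 at 1.50 Å (bond order 0.96), C7-C2 at 2.19 Å (0.05).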